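`Fc1ccc([C@@H:6]2[CH2:9][CH:2]=[N:8]2)cc1>>Fc1ccc(/[CH:6]=[N:8]/[CH:2]=[CH2:9])cc1`

`Fc1cc(F)cc([C@@H:6]2[CH2:9][CH:2]=[N:8]2)c1>>Fc1cc(F)cc(/[CH:6]=[N:8]/[CH:2]=[CH2:9])c1`

As drawn, from left to right, either reaction is a four-electron ring opening of a 1-azetine.

In the 4-fluorophenyl member and the 3,5-difluorophenyl member alike, the reacting core is the same four-membered ring of C6, C9, C2 and N8. C6 is a stereocentre carrying one hydrogen and the aryl group, C9 is a methylene carbon, and C2 is joined to N8 by the ring's carbon-nitrogen double bond. N8 closes the ring through its single bond to C6. The bond that breaks in each reaction is C9-C6, and no bond forms between atoms that were not already joined. C9-C2 rises to a double bond, N8-C6 rises to a double bond, and C2-N8 drops to a single bond. The one change from member to member lies in the aryl group on C6, an atom of the breaking bond. The 4-fluorophenyl member has one fluorine on the phenyl ring, para to the carbon attached to C6; the 3,5-difluorophenyl member has two fluorines, both meta to that carbon. Each product is an open-chain imine whose nitrogen N8 bears a vinyl group made of C2 and C9, while C6 keeps its hydrogen and its aryl group.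

The two barriers have the same kind of zero: the reactant at its lowest located minimum; two barriers that lie 1.0 kcal/mol or less apart count as too close to call; the barriers are given at B3LYP-D3(BJ)/def2-SVP, in the gas phase, all of them; each structure is optimised at B3LYP-D3(BJ)/def2-SVP, and the harmonic frequencies are computed on it at the same level; for the free energies every molecule counts as an ideal gas at 1 atm and 298.15 K. In electronic energy, the 4-fluorophenyl member has a barrier of 25.5 kcal/mol and the 3,5-difluorophenyl member one of 26.6 kcal/mol, a gap of 1.1 kcal/mol with the 4-fluorophenyl member as the lower. The 4-fluorophenyl member's barrier stands at 24.5 kcal/mol and the 3,5-difluorophenyl member's at 25.5 kcal/mol in free energy; at 1.0 kcal/mol apart the two are too close to call. From electronic energy to free energy the 4-fluorophenyl member's barrier moves by -1.0 kcal/mol and the 3,5-difluorophenyl member's by -1.1 kcal/mol: the gap (the 3,5-difluorophenyl member's barrier less the 4-fluorophenyl member's) goes from +1.1 kcal/mol to +1.0 kcal/mol and so moves by 0.1 kcal/mol. Among 399 counted pairs that 336 reactions of the class form, a gap moves by 0.3 kcal/mol in the median where a barrier moves by 1.6 kcal/mol (sizes alone), and by 0.7 kcal/mol or less in eight pairs of ten; where the gap is called in electronic energy, in 266 pairs, the order holds in free energy in 251, turns in none and is too close to call in 15; this pair is among those counted. Should a further pair of this class come up, what the gap is in electronic energy serves as the estimate in free energy, and eight of ten stay within 0.7 kcal/mol of that; the barriers themselves move at least twice as far: 1.6 kcal/mol in the median against 0.3 kcal/mol; none of these numbers says how accurate the harmonic treatment is. Worked on this pair: a move of 0.1 kcal/mol, within the allowance of 0.7 kcal/mol; and the order that is called in electronic energy cannot be called in free energy.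

How often such an estimate holds was counted on some computed cases of the class; for further cases it may hold less often.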